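What did the forecaster think on seeing `C[C:7](=[O:9])[N:4](C)[SiH2:5]c1ccc(Br)cc1>>C/[C:7]([O:9][SiH2:5]c1ccc(Br)cc1)=[N:4]\C`? The forecaster thought of silicon moving between the two ends of the amide unit. The step drawn here, read from left to right, is a 1,3-shift of a silyl group from nitrogen to oxygen.

Before any number, the drawing itself can be read. N4 carries a methyl group and Si5, C7 carries a methyl group and O9, and Si5 carries two hydrogens and a bromophenyl ring. Across the arrow, Si5-O9 forms and Si5-N4 breaks, N4-C7 rises to a double bond and C7-O9 drops to a single bond.

What could one say of the transition state from this alone? The forecaster pictured Si5 bridged between N4 and O9. It expected C7 to hold a delocalised character shared by both ends. The forecaster reasoned that silicon would accept more than four close contacts. It judged that the two hydrogens on Si5 would keep the centre small and open.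

Where should the transition state lie? The forecaster argued that silicon would bond somewhat more strongly to oxygen than to nitrogen, and that the amide unit would favour the starting form. Reactant and product should then be close in free energy, so the transition state should sit near the middle of the path. Both silicon bonds should be stretched to a similar degree, and the forecaster guessed one distance for both.

How high should the climb be? The forecaster reasoned that the shift would cost the delocalisation of the amide unit and some distortion. It expected the attraction between silicon and oxygen and the open centre to keep the barrier accessible.

Is there one saddle point between the two ends, or a resting place on the way? That has to be known first. The path runs in one stage, and the transition state has a single imaginary frequency of 211i cm-1.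

Next, how stretched is the bond that has to go? Two lengths are needed to answer that, one at the start and one at the saddle point. The calculation finds Si5-N4 measuring 1.80 Å at the reactant end of the path, and next comes Si5-N4 measuring 2.04 Å at the transition state. The forecast of 2.05 Å for Si5-N4 was 0.01 Å too long, which counts as a hit.

The same question applies to the bond that has to come into being, now counted from the other side. The computed path holds Si5-O9 measuring 1.72 Å at the product end of the path, and then Si5-O9 measuring 1.91 Å at the transition state. For the incoming oxygen, the forecast of 2.05 Å for Si5-O9 was 0.14 Å too long, which counts as a hit.

What do the bonds look like when bonding itself is counted? Bond orders are Wiberg bond orders in the IAO basis and charges are IAO charges. The saddle point has a bond order of 0.47 for Si5-O9 at the transition state and a bond order of 0.44 for Si5-N4. Inside the amide unit stand a bond order of 1.56 for N4-C7 and a bond order of 1.26 for C7-O9.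

Has charge moved as well? Each atom has to be read against its own start. Nitrogen goes from a charge of -0.43 e on N4 at the reactant end of the path to a charge of -0.34 e on N4 at the transition state. Oxygen goes from a charge of -0.50 e on O9 at the reactant end of the path to a charge of -0.54 e on O9 at the transition state. Silicon goes from a charge of 0.88 e on Si5 at the reactant end of the path to a charge of 0.92 e on Si5 at the transition state.

How far along is each bond, and how is the motion shared? Si5-O9 has covered 62% of the way to its product bond order, and Si5-N4 has covered 48% of the way to its product bond order. The two forming and breaking bonds have made 55% of their change in bond order on average, with a synchronicity of 0.87 at the transition state. In the motion across the saddle point, Si5-O9 makes up 45% of the stretching of the two forming and breaking bonds in the imaginary mode, and Si5-N4 makes up 55% of the stretching of the two forming and breaking bonds in the imaginary mode. Where, then, does the transition state lie on the path? The blind forecast that the transition state would be central holds: the transition state is central.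

One question remains: how much does the shift cost? An energy is needed now. Unless the sentence names something else, read every energy as free energy (low modes after Grimme, 1 atm) at B3LYP-D3(BJ)/def2-SVP in the gas phase and every barrier as measured from the minimum at the reactant end of the path. For this shift the calculation arrives at a barrier of 13.4 kcal/mol in free energy (low modes after Grimme, 1 atm) above the minimum at the reactant end of the path at B3LYP-D3(BJ)/def2-SVP in the gas phase. The blind forecast of 23.0 kcal/mol for the barrier in free energy (low modes after Grimme, 1 atm) above the minimum at the reactant end of the path at B3LYP-D3(BJ)/def2-SVP in the gas phase was 9.6 kcal/mol too high.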